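Begin with the drawing, the one thing that needs no trust. In `CC(C)C[C:8]#[CH:3]` a carbon-carbon triple bond stands at the end of the chain: C3, at the tip, carries one hydrogen, and C8 carries the isobutyl group. In `C[S:4][OH:5]` a methyl group sits on S4, S4 is bonded to O5, and O5 carries H5.

These two partners can meet in two ways. One way is drawn as `CC(C)C[C:8]#[CH:3].C[S:4][OH:5]>>CC(C)C[C:8](=[CH2:3])[S@@:4](C)=[O:5]`, and it goes by the name sulfur at more substituted carbon. Here C8-S4 forms, C3-H5 forms and O5-H5 breaks. The other way is drawn as `CC(C)C[C:8]#[CH:3].C[S:4][OH:5]>>CC(C)C/[CH:8]=[CH:3]/[S@@:4](C)=[O:5]`, and its name is sulfur at less substituted carbon. Here C3-S4 forms, C8-H5 forms and O5-H5 breaks. Each path makes two bonds and breaks one, and the bond between C3 and C8, drawn triple in the starting alkyne, is drawn double in both products, while S4-O5 goes from single to double. The carbon that ends up bearing sulfur carries the isobutyl group in the one product and a hydrogen in the other.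

The drawing stops there. What has to be known next? What each transition state looks like, what barrier each path has, and what, if anything, differs between the two saddle points.

Two terms need pinning down before the transition states can be examined: by bond order is meant the Wiberg bond order in the IAO basis, by charge the IAO charge, at B3LYP-D3(BJ)/def2-SVP. Where does the saddle point lie along each path? In the calculation, the transition state is central in both paths. That leaves the moving hydrogen. On the sulfur at more substituted carbon path, how do its two bonds compare? O5-H5 and C3-H5 are about equally far along at the transition state of the sulfur at more substituted carbon path. The same question goes to the sulfur at less substituted carbon path, where H5 travels to C8: at the transition state of the sulfur at less substituted carbon path, O5-H5 and C8-H5 are about equally far along.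

How high are the barriers? One convention covers the energies: energies are given in electronic energy at ωB97M-V/def2-TZVP//B3LYP-D3(BJ)/def2-SVP in the gas phase and a barrier is counted from the separated molecules, unless something else is named. Placing the two paths side by side, from the sulfur at less substituted carbon path to the sulfur at more substituted carbon path the barrier in electronic energy above the separated molecules at ωB97M-V/def2-TZVP//B3LYP-D3(BJ)/def2-SVP in the gas phase goes down by 2.8 kcal/mol, from 16.2 kcal/mol to 13.4 kcal/mol. With both barriers in view, the sulfur at more substituted carbon path is favoured over the sulfur at less substituted carbon path, of the paths computed.

Can that gap be traced to the products? The reaction energy in electronic energy between the separate, relaxed molecules of the two sides at ωB97M-V/def2-TZVP//B3LYP-D3(BJ)/def2-SVP in the gas phase on the sulfur at less substituted carbon path, -30.0 kcal/mol, and that on the sulfur at more substituted carbon path, -30.3 kcal/mol, are about the same.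

What, then, can be compared at the saddle points themselves? The carbon atoms of the triple bond are the obvious place to look. The calculation places a charge of -0.37 e on C3 at the transition state of the sulfur at more substituted carbon path and a charge of -0.01 e on C8. Across the fork, the same two atoms carry a charge of -0.24 e on C3 at the transition state of the sulfur at less substituted carbon path and a charge of -0.17 e on C8. What about the atom that arrives at carbon? On sulfur, the charge on S4 at the transition state of the sulfur at more substituted carbon path, 0.61 e, is more negative than that at the transition state of the sulfur at less substituted carbon path, 0.64 e.

How far have the three bonds come on average, and what do O5 and H5 carry? The two paths are about the same in the mean share of their change in bond order that the three forming and breaking bonds have made, the charge on O5, the charge on H5 and the synchronicity, all at the transition state.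

One check remains, and a sceptic has to make it: how do the two barriers stand at the level used for the geometries? The barrier in electronic energy above the separated molecules at B3LYP-D3(BJ)/def2-SVP in the gas phase on the sulfur at less substituted carbon path, 10.6 kcal/mol, is higher than that on the sulfur at more substituted carbon path, 7.5 kcal/mol.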